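Bonds to sort out in `[H]/N=[C-:7]/[N+:6](=[N:5]\C)[C:4](/C)=N/[H]>>[H]/N=[C:7](\[C:4](C)=N\[H])/[N:6]=[N:5]\C`: C7-C4 has to form and C4-N6 has to break. The class of this step gathers steps that start from one molecule, drawn from a public data set and recomputed alike, in each of which, as here, a carbon-carbon bond forms and a carbon-nitrogen bond breaks. Membership goes by the changing bonds and by which of them share an atom, not by what else the molecule bears; the largest member has 10 non-hydrogen atoms.

Note to self on the reactant: it is one neutral open-chain molecule with two formal charges side by side, minus on C7 and plus on N6. C7 has two neighbours as drawn: N6 and an imine nitrogen that carries one hydrogen and is double-bonded to C7. There is no hydrogen on C7 itself. N6 has three neighbours: C7, C4 and N5, with the double bond going to N5. N5 carries a methyl group. C4 is the carbon that changes partners; it bears a methyl group and a second imine nitrogen with one hydrogen, double-bonded to it. The atoms C7, N6 and C4 make a chain with N6 in the middle, and C4 passes from N6 to C7 in the same step. New in the product: the C7-C4 bond, which links two carbons that each hold a double bond to nitrogen. C7 now bears N6, C4 and its imine nitrogen, and N6 has two neighbours, C7 and N5. Both formal charges are gone.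

Electronic energies in the gas phase, barriers from the minimum at the reactant end of the path; both levels on geometries from B3LYP-D3(BJ)/def2-SVP. 28.3 kcal/mol at M06-2X/def2-TZVP, 29.1 kcal/mol at ωB97M-V/def2-TZVP: this step's barrier moves by +0.8 kcal/mol between the two. The class's own record, 155 steps computed alike: a median move of -0.4 kcal/mol, eight of ten from -1.3 kcal/mol to +1.2 kcal/mol: this step lies inside that span. In the median the class hardly moves, by -0.4 kcal/mol: what matters is the allowance; for a next step of this class computed alike, add the class's median to its barrier at M06-2X/def2-TZVP and allow 1.6 kcal/mol either way for the barrier at ωB97M-V/def2-TZVP: the sum lay that near in eight of ten or more of the steps counted. Left as it stands, this step's 28.3 kcal/mol at M06-2X/def2-TZVP lies 0.8 kcal/mol from its barrier at ωB97M-V/def2-TZVP; once the median is added the distance is 1.2 kcal/mol (the sum: 27.9 kcal/mol): within the allowance; on this step the median added makes the miss larger, not smaller. This step is itself among the 155 steps counted.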